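An ethoxycarbonyl group on one end nitrogen, a methyl group on the other end nitrogen, a methyl group on the central nitrogen and a methyl group on one alkene carbon are the substituents at the reacting atoms of `CCOC(=O)[N-:5]/[N+:6](C)=[N:7]/C.C[CH:8]=[CH2:2]>>CCOC(=O)[N:5]1[N:6](C)[N:7](C)[CH2:2][C@@H:8]1C`. As drawn, from left to right, this step is a 1,3-dipolar cycloaddition of an azimine to an alkene. The azimine is a chain of three nitrogen atoms, N5, N6 and N7. N5 bears the ethoxycarbonyl group through its carbonyl carbon and carries the formal negative charge. N6, the central atom, bears a methyl group and carries the formal positive charge. N7 bears the other methyl group and is joined to N6 by the drawn double bond. The alkene is propene: C2 is its methylene end, with two hydrogens, and C8 bears one hydrogen and the methyl group. Two bonds form between the molecules, N7-C2 and N5-C8. N7 binds the methylene end of the alkene, and N5, the nitrogen with the ester group, binds the methyl-bearing carbon. N7-N6 drops to a single bond, and C2-C8 drops to a single bond. The three nitrogen atoms stay linked in a chain. The product holds a new saturated five-membered ring of three nitrogen atoms and two carbon atoms, with no formal charge on N5 or N6. In that ring C2 is a methylene group, and C8, with its hydrogen and methyl group, is a stereocentre drawn with one configuration. The transition state of this step has the exo shape. Electronic energies in the gas phase, barriers from the separated molecules; both levels on geometries from B3LYP-D3(BJ)/def2-SVP. From B3LYP-D3(BJ)/def2-SVP to ωB97M-V/def2-TZVP this step's barrier goes from 4.0 kcal/mol to 11.0 kcal/mol: by +7.0 kcal/mol. Eight of ten of the 154 steps of its class computed alike show a move between +5.4 kcal/mol and +9.5 kcal/mol, with a median of +7.6 kcal/mol: this step lies inside that span. For a next step of this class computed alike: add the class's median to the barrier at B3LYP-D3(BJ)/def2-SVP and allow for 2.2 kcal/mol: so near the sum came to the barrier at ωB97M-V/def2-TZVP in eight of ten or more of these steps. For this step too the sum came within the allowance: 11.6 kcal/mol, 0.6 kcal/mol from its barrier at ωB97M-V/def2-TZVP.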